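The forecaster thought first of a three-membered ring that opens while a methyl group shifts to the neighbouring carbon. Before going on with that reasoning, here is what I can read off the drawing myself. The reactant is `[H]/N=[C:7]1\[CH2:5][C:8]1(C(=C)N)[CH3:9]`. C7, C5 and C8 make up the three-membered ring. C7 carries the exocyclic imine, C5 is a methylene, and C8 bears the methyl carbon C9 and the amino-substituted vinyl group. The product is `[H]/N=[C:7](\[CH3:9])[C:8](C(=C)N)=[CH2:5]`, an open chain. Between the two drawings, C9-C7 forms, C9-C8 breaks, C7-C5 breaks, and C8-C5 rises to a double bond. The four reacting atoms C9, C7, C5 and C8 form a four-membered ring at the saddle point.

Now the forecast. The forecaster reasoned that cleavage of the ring bond would leave C7 short of electrons, and that this shortage would invite the methyl group over. It reasoned that the ring bond should therefore be stretched beyond a bonded distance at the saddle point, while the new bond to the methyl carbon would still be long. The forecaster pictured the migrating carbon bridging its old and new partners in a poorly aligned three-centre arrangement. It argued that such a shift, joined to the cleavage of a proper sigma bond, should be costly, so a high barrier was expected. The forecaster judged that the product should be the more stable side, since the ring opens and a conjugated chain would result. With breaking advanced, the new bond only partly made and a product lying below the reactant, the forecaster concluded that the transition state should be central.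

On to the calculation, geometry before anything else. The saddle point shows 2.10 Å for C9-C7 and 1.90 Å for C9-C8 and 2.45 Å for C7-C5 at the transition state. Among these distances, C9-C8 at the transition state, 1.90 Å, is shorter than C7-C5, 2.45 Å.

For the electronic side I need a definition: bond orders are Wiberg bond orders in the IAO basis and charges are IAO charges, at B3LYP-D3(BJ)/def2-SVP on the data set's geometries. The calculation gives C7-C5 with a bond order of 0.21 at the transition state, next to C9-C8 with a bond order of 0.50 and C9-C7 with a bond order of 0.33. The bond that becomes the alkene appears as C8-C5 with a bond order of 1.28. In shares of the change: C7-C5 has made 79% of its change in bond order, and C9-C7 has made 33% of its change in bond order. For the old bond to the methyl carbon, C9-C8 has made 49% of its change in bond order. On the ring bond against the new bond: at the transition state, C9-C7 is less advanced than C7-C5. On the two breaking bonds: at the transition state, C7-C5 is further along than C9-C8. As an average, the three forming and breaking bonds have made 54% of their change in bond order on average at the transition state, and the calculation gives a synchronicity of 0.77 at the transition state. For the charges on the two atoms of the ring bond, the calculation puts 0.27 e on C7 at the transition state and -0.58 e on C5.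

Now the energies, and the convention for them: barriers are counted from the reactant as the data set optimised it on its own; unless something else is named they are given in electronic energy, in the gas phase, at B3LYP-D3/TZVP. The saddle point and the energies, at B3LYP-D3/TZVP, come from the RGD1 data set, which assigned the saddle point to this reaction with a trained classifier and reports no path followed from it at a DFT level; ours, on the data set's geometries, are the bond orders and charges, at B3LYP-D3(BJ)/def2-SVP. The calculation gives a 75.9 kcal/mol barrier in electronic energy at B3LYP-D3/TZVP in the gas phase (above the reactant as the data set optimised it on its own). For the balance between the two sides it gives a -20.6 kcal/mol reaction energy in electronic energy at B3LYP-D3/TZVP in the gas phase (between the molecules of the two sides, each as the data set optimised it on its own). The way back has a reverse barrier in electronic energy at B3LYP-D3/TZVP in the gas phase (above the product as the data set optimised it on its own) that comes to 96.5 kcal/mol.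

Verdicts, item by item, for my own calibration. On the height of the barrier: the blind forecast of 42.0 kcal/mol for the barrier in electronic energy at B3LYP-D3/TZVP in the gas phase (above the reactant as the data set optimised it on its own) was 33.9 kcal/mol too low. On the new bond to the methyl carbon: the blind forecast of 2.00 Å for C9-C7 at the transition state was 0.10 Å too short, which counts as a hit. On the ring bond: the forecast of 2.20 Å for C7-C5 was 0.25 Å too short. On the position of the saddle point: the blind forecast that the transition state would be central holds: the transition state is central.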